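Look at the starting molecule, `CC(C)(C)/[CH:1]=[CH:2]\[CH2:6][O:7][CH:8]=[CH2:9]`, and read off what sits where. C1 carries a tert-butyl group and is doubly bonded to C2, with the cis arrangement across that double bond. C2 is joined to the methylene carbon C6, and C6 hangs on the ether oxygen O7. On the other side of O7 you find a vinyl group, C8 and its terminal methylene C9. Now look at the product, `CC(C)(C)[C@H:1]([CH2:9][CH:8]=[O:7])[CH:2]=[CH2:6]`. What has to happen? C9-C1 forms and O7-C6 breaks. Around them the double bonds shift by one place. C8-O7 rises to a double bond, and that gives the aldehyde. C6-C2 rises to a double bond, and that gives the terminal vinyl group. C9-C8 drops to a single bond, and C2-C1 drops to a single bond. At the transition state the reacting atoms form a ring of six atoms, and the path we follow is the boat.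

What would you say with only these drawings in front of you? A forecaster who saw no number tried it. The forecaster reasoned that the carbon-oxygen bond is the weaker and more polarizable of the two. It therefore expected the cleavage to run ahead of the carbon-carbon bond formation. The forecaster thought that bond breaking would shape the saddle point and that the carbonyl group would make the product side strongly exothermic, so it expected an early transition state. It expected a single stage with no intermediate. On the height, the forecaster argued that the boat ring would suffer from eclipsing and that the tert-butyl group on the bonding carbon would add to the cost, so the barrier should exceed that of an unsubstituted chair case.

Now walk along the path. Two conventions are needed: unless something else is named, an energy here is an electronic energy at B3LYP-D3(BJ)/def2-SVP in the gas phase, and a barrier is counted from the minimum at the reactant end of the path, and bond orders are Wiberg bond orders in the IAO basis.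

Where do the two key atom pairs stand near the start of the stretch? Keep your eye on the gap from C9 to C1 and on the ether link at C6: 4% into the stretch of the path in which the bonds change, the electronic energy at B3LYP-D3(BJ)/def2-SVP in the gas phase stands at 20.3 kcal/mol above the minimum at the reactant end of the path; C9-C1 is 2.79 Å long (bond order 0.03), O7-C6 is 1.53 Å long (0.84).

Next, go on to the top of the profile and look at the same two distances. There, 39% into that stretch the energy stands at 33.2 kcal/mol; C9-C1 is 2.51 Å long (bond order 0.26), O7-C6 is 2.00 Å long (0.37). That point is the saddle itself, for the transition state lies at 39% of the stretch of the path in which the bonds change.

How are the two bonds related at that spot? In the optimised structure, at the transition state, C9-C1 is less advanced than O7-C6. On the sequence along the whole path, the blind forecast that O7-C6 would change before C9-C1 along the path holds: along the path C9-C1 lags behind O7-C6. The midpoints of the two changes are these: O7-C6 is half changed at 32% of the stretch of the path in which the bonds change, and C9-C1 is half changed at 57% of that stretch.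

Does anything interrupt the walk from one end to the other? The blind forecast that the path would run in one stage holds: along the path the bonds change in one stage.

And where on that walk does the saddle fall? As to its position, the forecast that the transition state would be early does not hold: judged by how far the bond changes have come, the transition state is central.

That leaves the height. The path has a barrier in electronic energy above the minimum at the reactant end of the path at B3LYP-D3(BJ)/def2-SVP in the gas phase that comes to 33.2 kcal/mol. A single-point calculation on the same geometries yields a barrier in electronic energy above the minimum at the reactant end of the path at ωB97M-V/def2-TZVP//B3LYP-D3(BJ)/def2-SVP in the gas phase that comes to 39.5 kcal/mol. For the height at the level of the geometry, the blind forecast of 35.0 kcal/mol for the barrier in electronic energy above the minimum at the reactant end of the path at B3LYP-D3(BJ)/def2-SVP in the gas phase came out 1.8 kcal/mol too high, which counts as a hit.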